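How high is the barrier for `C#C[C:9](C)([OH:3])[O:8][C:4](C)=O>>C#C[C:9](C)=[O:8].C[C:4](=O)[OH:3]`, and what does its transition state look like?

The forecaster thought of this step as one concerted shift of an acyl group across a small ring. Let us start from the structures. C9 carries a methyl group, an alkynyl group, the hydroxyl oxygen O3 and the oxygen O8, and O8 links C9 to the acetyl carbon C4. In the step O3-C4 forms, O8-C4 breaks, C9-O3 breaks and C9-O8 rises to a double bond. That leaves the ketone `C#C[C:9](C)=[O:8]` and the acid `C[C:4](=O)[OH:3]`. The reacting atoms C9, O3, C4 and O8 form a ring of four atoms at the transition state.

The forecaster reasoned that such a ring, with two bonds breaking and one forming at once, would be poorly aligned for orbital overlap. It judged that the groups on C9 and C4 would temper this cost and would not remove it. O3 should attack C4 as a neutral and rather weak nucleophile with no proton relay at hand. The forecaster concluded that the step would pay the whole price of the ring with no assisting partner nearby.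

For the geometry, the forecaster expected C9-O3 to be the bond stretched the most as the ketone took shape. It reasoned that O8-C4 would be stretched somewhat less because O3-C4 would have to be partly formed before C4 could let O8 go. The forecaster expected the balance of bond making and breaking to place the transition state centrally between reactant and products.

Energies come next, and what follows is electronic energy at ωB97M-V/def2-TZVP on geometries from B3LYP-D3(BJ)/def2-SVP in the gas phase wherever nothing else is named, with each barrier counted from the minimum at the reactant end of the path. Starting from `C#CC(C)(O)OC(C)=O`, the calculation gives a barrier in electronic energy above the minimum at the reactant end of the path at ωB97M-V/def2-TZVP//B3LYP-D3(BJ)/def2-SVP in the gas phase that comes to 44.7 kcal/mol. The blind forecast of 44.0 kcal/mol for the barrier in electronic energy above the minimum at the reactant end of the path at ωB97M-V/def2-TZVP//B3LYP-D3(BJ)/def2-SVP in the gas phase came out 0.7 kcal/mol too low, which counts as a hit. The step as a whole comes to a reaction energy of -4.1 kcal/mol in electronic energy between the minima at the two ends of the path at ωB97M-V/def2-TZVP//B3LYP-D3(BJ)/def2-SVP in the gas phase. The path has a single stage.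

Now take the ring bond by bond. The link from the ester oxygen to the acetyl carbon starts with O8-C4 at 1.38 Å at the reactant end of the path. The saddle point has O8-C4 at 1.87 Å at the transition state. The forecast of 1.85 Å for O8-C4 came out 0.02 Å too short, which counts as a hit.

The other breaking bond begins with C9-O3 at 1.40 Å at the reactant end of the path. In the optimised saddle point we find C9-O3 at 1.74 Å at the transition state. The forecast of 1.95 Å for C9-O3 came out 0.21 Å too long. Side by side, C9-O3 at the transition state, 1.74 Å, is shorter than O8-C4, 1.87 Å.

The forming bond stands at O3-C4 at 1.71 Å at the transition state, and the path ends with O3-C4 at 1.36 Å at the product end of the path.

Lengths alone leave open how far each bond has come, and here a second measure helps: by bond order is meant the Wiberg bond order in the IAO basis, by charge the IAO charge, at B3LYP-D3(BJ)/def2-SVP. The calculation has a bond order of 0.52 for O3-C4 at the transition state, a bond order of 0.35 for O8-C4 and a bond order of 0.52 for C9-O3. The bond between C9 and O8 shows a bond order of 1.26 for C9-O8.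

Look at the charges on two atoms of the ring as well. O8 carries a charge of -0.37 e on O8 at the reactant end of the path, and then a charge of -0.53 e on O8 at the transition state. C9 carries a charge of 0.40 e on C9 at the reactant end of the path, and then a charge of 0.42 e on C9 at the transition state.

Turning the bond orders into progress, O3-C4 has covered 49% of the way to its product bond order. Likewise, C9-O3 has covered 47% of the way to its product bond order. O3-C4 and C9-O3 are about equally far along at the transition state. For the remaining bond, O8-C4 has covered 66% of the way to its product bond order at the transition state.

Over the whole ring, the three forming and breaking bonds have made 54% of their change in bond order on average. The calculation also assigns the saddle point a synchronicity of 0.89 at the transition state. The blind forecast that the transition state would be central holds: this is a central transition state.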